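Drawn as `C1CC([c:1]2[n:4][n:10][cH:2][n:7][n:6]2)C1.[CH:9]#[CH:11]>>C1CC([C@:1]23[N:4]=[N:10][C@H:2]([N:7]=[N:6]2)[CH:9]=[CH:11]3)C1`, the step puts a cyclobutyl group on C1 and a hydrogen on C2, and each of these carbons has two nitrogen neighbours: N4 and N6 beside C1, N10 and N7 beside C2. The partner carbons, C9 and C11, carry hydrogen alone. Two bonds form, C2-C9 and C1-C11. C2-N7, C2-N10, N6-C1 and N4-C1 drop to single bonds and C9-C11 drops from a triple to a double bond, while N7-N6 and N10-N4 gain double-bond character. The product is a bicycle in which C1 and C2 are joined through three two-atom bridges, two of nitrogen and one of carbon. As drawn, from left to right, this step is a Diels-Alder reaction of an azine with an alkyne.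

The saddle point and the minima on both sides were optimised at B3LYP-D3(BJ)/def2-SVP, and every other level discussed here is a single point on those geometries. What does each of the other levels do to the barrier, and what barrier stands at each? What follows is electronic energy at B3LYP-D3(BJ)/def2-SVP in the gas phase, with each barrier counted from the separated molecules, wherever nothing else is named.

One level changes the basis set alone: set against B3LYP-D3(BJ)/def2-SVP, B3LYP-D3(BJ)/6-31G(d)//B3LYP-D3(BJ)/def2-SVP lowers the barrier, counted from the separated molecules, by 1.7 kcal/mol; both barriers are in electronic energy in the gas phase. With another functional on the original basis set, set against B3LYP-D3(BJ)/def2-SVP, PBE0-D3(BJ)/def2-SVP//B3LYP-D3(BJ)/def2-SVP lowers the barrier, counted from the separated molecules, by 3.3 kcal/mol; both barriers are in electronic energy in the gas phase. With a third functional on that basis set, set against B3LYP-D3(BJ)/def2-SVP, ωB97X-D/def2-SVP//B3LYP-D3(BJ)/def2-SVP raises the barrier, counted from the separated molecules, by 3.4 kcal/mol; both barriers are in electronic energy in the gas phase. Changing the basis set on that third functional, set against B3LYP-D3(BJ)/def2-SVP, ωB97X-D/6-311+G(d,p)//B3LYP-D3(BJ)/def2-SVP raises the barrier, counted from the separated molecules, by 4.5 kcal/mol; both barriers are in electronic energy in the gas phase. The remaining level differs in both functional and basis set: set against B3LYP-D3(BJ)/def2-SVP, M06-2X/6-31G(d)//B3LYP-D3(BJ)/def2-SVP moves the barrier, counted from the separated molecules, by 0.0 kcal/mol: the two values count as about the same; both barriers are in electronic energy in the gas phase.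

Now the barriers themselves, in the same sequence. The geometry's own level supplies the starting value, a barrier of 13.6 kcal/mol at B3LYP-D3(BJ)/def2-SVP in the gas phase, in electronic energy, above the separated molecules. The change of basis set brings a barrier of 11.9 kcal/mol at B3LYP-D3(BJ)/6-31G(d)//B3LYP-D3(BJ)/def2-SVP in the gas phase, in electronic energy, above the separated molecules. The second functional gives a barrier of 10.3 kcal/mol at PBE0-D3(BJ)/def2-SVP//B3LYP-D3(BJ)/def2-SVP in the gas phase, in electronic energy, above the separated molecules. The third yields a barrier of 17.0 kcal/mol at ωB97X-D/def2-SVP//B3LYP-D3(BJ)/def2-SVP in the gas phase, in electronic energy, above the separated molecules. Its companion entry, with the other basis set, is a barrier of 18.1 kcal/mol at ωB97X-D/6-311+G(d,p)//B3LYP-D3(BJ)/def2-SVP in the gas phase, in electronic energy, above the separated molecules. The sequence closes with a barrier of 13.6 kcal/mol at M06-2X/6-31G(d)//B3LYP-D3(BJ)/def2-SVP in the gas phase, in electronic energy, above the separated molecules.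

What separates the two sides of the step? The calculation begins from a reaction energy of -41.5 kcal/mol at B3LYP-D3(BJ)/def2-SVP in the gas phase, in electronic energy, between the separate, relaxed molecules of the two sides. The change of basis set brings a reaction energy of -44.2 kcal/mol at B3LYP-D3(BJ)/6-31G(d)//B3LYP-D3(BJ)/def2-SVP in the gas phase, in electronic energy, between the separate, relaxed molecules of the two sides. The second functional gives a reaction energy of -50.8 kcal/mol at PBE0-D3(BJ)/def2-SVP//B3LYP-D3(BJ)/def2-SVP in the gas phase, in electronic energy, between the separate, relaxed molecules of the two sides. The third yields a reaction energy of -43.6 kcal/mol at ωB97X-D/def2-SVP//B3LYP-D3(BJ)/def2-SVP in the gas phase, in electronic energy, between the separate, relaxed molecules of the two sides. With the other basis set, the entry is a reaction energy of -40.5 kcal/mol at ωB97X-D/6-311+G(d,p)//B3LYP-D3(BJ)/def2-SVP in the gas phase, in electronic energy, between the separate, relaxed molecules of the two sides. The sequence closes with a reaction energy of -44.6 kcal/mol at M06-2X/6-31G(d)//B3LYP-D3(BJ)/def2-SVP in the gas phase, in electronic energy, between the separate, relaxed molecules of the two sides.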